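`CC(=O)N(C)c1ccc[c:5]([N:4]=[N+:9]=[N-:3])[n:1]1>>CC(=O)N(C)c1ccc[c:5]2[n:4][n:9][n:3][n:1]12`

`c1cc(-c2ccoc2)[n:1][c:5]([N:4]=[N+:9]=[N-:3])c1>>c1cc(-c2ccoc2)[n:1]2[n:3][n:9][n:4][c:5]2c1`

Read from left to right, both reactions drawn here are of one class: each is an azide-tetrazole ring closure.

One group is swapped between the two drawings, and it stands on the ring carbon that is bonded to N1 and is not C5. The acetyl(methyl)amino member carries there an amide nitrogen with a methyl and an acetyl group on it. The 3-furyl member carries a furan ring, five atoms with one oxygen among them, joined through one of its carbons. The rest of the two reactants is the same: a pyridine ring whose nitrogen is N1, with an azide chain on the neighbouring carbon C5. The chain runs from N4, bonded to C5, through N9, which has the formal plus charge, to N3, which has the formal minus charge. In both reactions the end of the chain bonds to the ring nitrogen: N1-N3 forms, and no bond breaks as drawn. C5-N4 gains double-bond character. The changed group is on no reacting atom itself; its carbon is next to N1, the atom that gains a bond. Each product is a pyridine ring fused through N1 and C5 to a five-membered tetrazole ring of N1, N3, N9, N4 and C5, with no formal charges drawn.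

The barriers are told at B3LYP-D3(BJ)/def2-SVP, in the gas phase, all of them; which barrier is the lower is said only for gaps over 1.0 kcal/mol; for either member a barrier is the height above the reactant at its lowest located minimum; both kinds of energy are asked on one set of geometries, optimised at B3LYP-D3(BJ)/def2-SVP, with the harmonic frequencies from there; 298.15 K and 1 atm, ideal gas, are the conditions of the free energies.

The acetyl(methyl)amino member comes to a barrier of 22.8 kcal/mol in electronic energy, the 3-furyl member to one of 19.6 kcal/mol: the 3-furyl member has the lower one, by 3.2 kcal/mol.

The barriers in free energy are 23.9 kcal/mol for the acetyl(methyl)amino member and 20.1 kcal/mol for the 3-furyl member: the 3-furyl member has the lower one, by 3.8 kcal/mol.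

Going from electronic energy to free energy, the barrier of the acetyl(methyl)amino member moves by +1.1 kcal/mol, that of the 3-furyl member by +0.5 kcal/mol; the gap, the 3-furyl member's barrier less the acetyl(methyl)amino member's, goes from -3.2 kcal/mol to -3.8 kcal/mol: a move of 0.6 kcal/mol.

Across 424 counted pairs of 368 reactions in this class, a barrier's move has a median size of 0.3 kcal/mol, a gap's move one of 0.1 kcal/mol, and eight of ten gaps move by no more than 0.3 kcal/mol; the order that is called in electronic energy, in 82 pairs, stands in free energy in 79, is turned round in none and is too close to call in 3; the count holds this pair too.

Where a further pair of the class comes in, the gap in free energy is usually found within 0.3 kcal/mol of the gap in electronic energy; the barriers themselves move at least twice as far: 0.3 kcal/mol in the median against 0.1 kcal/mol; these numbers leave aside how near the harmonic treatment comes to the truth.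

Worked on this pair: a move of 0.6 kcal/mol, beyond the 0.3 kcal/mol that eight of ten keep; the pair's order holds: the 3-furyl member has the lower barrier in electronic energy and in free energy.

How often such an estimate holds was counted on some computed cases of the class; for further cases it may hold less often.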